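Look first at what is drawn. The hydroxy member starts as `C[c:9]1[c:5](N)[n:3]o[c:4]1O` and the hydrogen member as `C[c:9]1[c:5](N)[n:3]o[cH:4]1`. Both are five-membered rings holding one oxygen and one nitrogen, with an amino group on C5 and a methyl group on C9. What has to happen? The bond C4-N3 forms across the ring, giving `C[C:9]1=[C:5](N)[N:3]2O[C:4]21O` from one member and `C[C:9]1=[C:5](N)[N:3]2O[C@H:4]21` from the other. Where does the one change sit? On C4 itself, the carbon that takes up the new bond, right beside the ring oxygen.

What would you say from the structures alone? The forecaster reasoned that a hydroxyl group on the flat ring carbon would compete with the ring oxygen for conjugation, so that it should add only limited stabilisation to the reactant. The forecaster argued that C4, once pyramidal and bonded to two oxygens and a nitrogen, should be stabilised by the interplay of oxygen lone pairs with the neighbouring polar bonds. It reasoned that the transition state should share in this benefit, and that the hydrogen member would have nothing of the kind. The forecaster expected the hydroxy member to reach its transition state more easily, by a real but moderate gap.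

A word on conventions before any energy: unless something else is named, an energy here is an electronic energy at ωB97M-V/def2-TZVP on geometries from B3LYP-D3(BJ)/def2-SVP in the gas phase, and a barrier is counted from the minimum at the reactant end of the path. On the direction, the blind forecast that the hydroxy member would have the lower barrier holds: the barrier in electronic energy above the minimum at the reactant end of the path at ωB97M-V/def2-TZVP//B3LYP-D3(BJ)/def2-SVP in the gas phase for the hydrogen member, 93.0 kcal/mol, is higher than that for the hydroxy member, 75.2 kcal/mol. How wide is the gap? In the calculation, the barrier in electronic energy above the minimum at the reactant end of the path at ωB97M-V/def2-TZVP//B3LYP-D3(BJ)/def2-SVP in the gas phase of the hydroxy member lies 17.8 kcal/mol below that of the hydrogen member. The blind forecast of 3.0 kcal/mol for the gap by which the hydroxy member would lie below the other, both barriers taken in electronic energy above the minimum at the reactant end of the path at ωB97M-V/def2-TZVP//B3LYP-D3(BJ)/def2-SVP in the gas phase, came out 14.8 kcal/mol too small.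

Now turn to the two transition states, and begin with the bond at the substituted carbon. How long is it there? For the new bond, C4-N3 at the transition state of the hydroxy member, 1.82 Å, is shorter than that bond at the transition state of the hydrogen member, 1.86 Å. Where along the path does each saddle point lie? By the computed path, the transition state of the hydroxy member is central, while the transition state of the hydrogen member is early. And where does the step end? At the product minima, the reaction energy in electronic energy between the minima at the two ends of the path at ωB97M-V/def2-TZVP//B3LYP-D3(BJ)/def2-SVP in the gas phase for the hydrogen member, 66.8 kcal/mol, is higher than that for the hydroxy member, 61.5 kcal/mol.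

Finally, look at the barriers at the level of the geometries themselves. The hydroxy compound has a barrier for the hydroxy member of 77.9 kcal/mol in electronic energy above the minimum at the reactant end of the path at B3LYP-D3(BJ)/def2-SVP in the gas phase. Its partner shows a barrier for the hydrogen member of 95.3 kcal/mol in electronic energy above the minimum at the reactant end of the path at B3LYP-D3(BJ)/def2-SVP in the gas phase.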